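Given the drawing `CO[c:9]1[cH:2][cH:4]o[cH:5]1.Fc1ccc(C[CH:7]=[O:6])cc1>>CO[C:9]1=[CH:2][C@H:4]2O[C@@H:5]1[C@H:7](Cc1ccc(F)cc1)[O:6]2`, the forecaster reasoned that the five-membered ring would serve as the diene, with C4 and C5 as its ends, and that the carbonyl group would add across them through C7 and O6. The step drawn here, read from left to right, is a hetero-Diels-Alder reaction of a diene with a heterodienophile. Partner A is `CO[c:9]1[cH:2][cH:4]o[cH:5]1`, which bears C2, C4, C5 and C9, and partner B is `[O:6]=[CH:7]Cc1ccc(F)cc1`, which bears O6 and C7.

In partner A the methoxy group stands on C9, which is bonded to C2 and C5, and the ring oxygen links C4 to C5. In partner B the fluorobenzyl arm is attached to C7. Two bonds form in the step, C5-C7 and C4-O6, and the product is drawn with C9-C2 as a double bond and C7-O6 as a single bond.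

The forecaster reasoned that the methoxy group would push electron density toward C5. It reasoned that C5 would be the more nucleophilic end of the diene and that C4 would be less so. The forecaster judged C7 to be the electrophilic end of the carbonyl group and O6 its nucleophilic end. C5 should therefore pair with C7. That new bond would be markedly shorter at the transition state, and C4-O6 would still be considerably longer. On the energy, the forecaster reasoned that the ring would have to surrender its special stabilization, and that the aldehyde would bring no strong activation. The methoxy group should ease that cost only somewhat. Both costs should show up in the barrier. The forecaster expected overall progress along the path to be roughly midway at the transition state.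

These questions now go to the calculation in a plain sequence: the distances, then the bond orders, then the energy. The calculation locates a saddle point with a single imaginary frequency of 401i cm-1. The path runs in one stage.

The geometry at that saddle point shows C5-C7 measuring 1.80 Å at the transition state. The forecast of 2.05 Å for C5-C7 turned out 0.25 Å too long. The new carbon-oxygen contact appears as C4-O6 measuring 2.12 Å. On the carbon-oxygen distance, the forecast of 2.45 Å for C4-O6 turned out 0.33 Å too long. For scale, the path closes with C5-C7 measuring 1.57 Å at the product end of the path and C4-O6 measuring 1.45 Å.

By bond order is meant the Wiberg bond order in the IAO basis, by charge the IAO charge, at B3LYP-D3(BJ)/def2-SVP. In these terms the saddle point has C5-C7 with a bond order of 0.64 at the transition state and C4-O6 with a bond order of 0.32. C5-C7 has made 68% of its change in bond order, and C4-O6 has made 35% of its change in bond order. The two forming bonds have made 51% of their change in bond order on average. As to where the saddle point lies along the path, the blind forecast that the transition state would be central holds: the saddle point is central. At the transition state, C5-C7 is further along than C4-O6, and along the path C5-C7 changes before C4-O6. The motion across the saddle point is shared between the two: of the stretching of the two forming bonds in the imaginary mode, C5-C7 makes up 51%.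

The remaining bonds of the reacting framework deserve a look as well. Inside the ring of partner A the saddle point has C9-C2 with a bond order of 1.48 at the transition state, C5-C9 with a bond order of 1.12 and C2-C4 with a bond order of 1.29. The carbonyl link of partner B shows C7-O6 with a bond order of 1.33.

The two atoms of the forming carbon-oxygen bond can be compared at both points of the path. Partner A offers C4 with a charge of 0.04 e at the reactant end of the path and C4 with a charge of 0.18 e at the transition state. Partner B offers O6 with a charge of -0.39 e at the reactant end of the path and O6 with a charge of -0.54 e at the transition state. The separated partners also have their frontier orbitals, among them the HOMO of partner A at -5.8 eV at B3LYP-D3(BJ)/def2-SVP and the LUMO of partner B at -0.9 eV at B3LYP-D3(BJ)/def2-SVP. Of the two possible pairings, the gap from the HOMO of partner A to the LUMO of partner B at B3LYP-D3(BJ)/def2-SVP, 4.9 eV, is smaller than the gap from the HOMO of partner B to the LUMO of partner A at B3LYP-D3(BJ)/def2-SVP, 7.0 eV.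

What remains is the energy. Energies are given in electronic energy at ωB97X-D/def2-SVP//B3LYP-D3(BJ)/def2-SVP in the gas phase and a barrier is counted from the separated molecules, unless something else is named. Between the two sides of the drawn step the calculation has a reaction energy of -6.3 kcal/mol between the separate, relaxed molecules of the two sides, in electronic energy at ωB97X-D/def2-SVP//B3LYP-D3(BJ)/def2-SVP in the gas phase. The saddle point itself stands at a 17.2 kcal/mol barrier above the separated molecules, in electronic energy at ωB97X-D/def2-SVP//B3LYP-D3(BJ)/def2-SVP in the gas phase. The blind forecast of 26.0 kcal/mol for the barrier in electronic energy above the separated molecules at ωB97X-D/def2-SVP//B3LYP-D3(BJ)/def2-SVP in the gas phase turned out 8.8 kcal/mol too high.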